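What exactly changes in this step when I go from the left-hand molecule to the right-hand one?

Good question, and the drawing answers it: read the groups at the reacting atoms off `C[SiH:1](C)[O:8]/[CH:7]=[CH:6]\[CH:4]=[N:9]\c1ccc(Cl)cc1>>C[SiH:1](C)[N:9](c1ccc(Cl)cc1)/[CH:4]=[CH:6]\[CH:7]=[O:8]`. The step drawn here, read from left to right, is a 1,5-shift of a silyl group from oxygen to nitrogen.

Take the left-hand molecule. It is an open chain running from O8 through C7, C6 and C4 to N9, with silicon on one end and an aromatic ring on the other. Si1 carries two methyl groups and one hydrogen atom, and its one link to the chain is O8-Si1. O8 sits on C7, and C6-C7 is a double bond, with O8 and C4 drawn cis across it. At the far end, N9 is an imine nitrogen: it is double-bonded to C4 and bears a phenyl ring with a chlorine atom para to the nitrogen.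

Now the right-hand molecule, which holds the same atoms. The new bond is N9-Si1, and the bond that is gone is O8-Si1. Between these two atoms the drawn chain rearranges its double bonds. N9-C4 drops to a single bond, and C4-C6 rises to a double bond, with N9 and C7 drawn cis across it. C6-C7 drops to a single bond, and C7-O8 rises to a double bond. The oxygen end of the chain is now an aldehyde group, and N9 is an enamine nitrogen bearing the silyl group and the chlorophenyl ring.

For both reaction energies the reactant side's energy is taken off the product side's: a difference between the reactant and the product, each at its lowest located minimum; in this class one molecule becomes another; a single level serves throughout, B3LYP-D3(BJ)/def2-SVP in the gas phase, for geometries and harmonic frequencies too. A correction of +0.4 kcal/mol leads from this step's reaction energy of 2.2 kcal/mol in electronic energy to 2.6 kcal/mol with zero-point energy. Every vibration keeps some energy even at absolute zero, its zero-point energy; as many molecules leave as entered, and what changes is how stiff the vibrations are. For the 14,077 computed steps of whatever class in which one molecule becomes another, the largest with 26 non-hydrogen atoms, the correction has a median of 0.0 kcal/mol, and four in five lie between -0.9 kcal/mol and +1.8 kcal/mol; where no class is known, nothing is added to the electronic reaction energy; keep a margin of 1.8 kcal/mol. The 66 steps counted for this class have their median correction at +0.7 kcal/mol, and four in five of the corrections lie between +0.3 kcal/mol and +1.0 kcal/mol; this step's own correction lies inside that range. On a further step of the class the estimate of the reaction energy with zero-point energy is its electronic reaction energy plus 0.7 kcal/mol, give or take 0.4 kcal/mol, that range's farthest reach from its median; a margin here is on the correction alone, not on the reaction energy's own accuracy. Here the rule by the count of molecules leaves 2.2 kcal/mol as it stands, and the calculation gives 2.6 kcal/mol: a gap of 0.4 kcal/mol, inside that rule's margin of 1.8 kcal/mol. By the class's median, 2.2 kcal/mol plus 0.7 kcal/mol, the estimate for this step is 2.9 kcal/mol: a gap of 0.3 kcal/mol to the computed 2.6 kcal/mol, inside the class's margin of 0.4 kcal/mol; on this step the class's rule is the closer of the two.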